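The question: which bonds change in the step `[NH:8]=[CH2:7].C[C:3](N)([OH:4])[CH:2]=O>>C[C:3](N)=[O:4].O=[CH:2][CH2:7][NH2:8]`, and what barrier does it have in two kinds of calculation on one set of geometries?

C3 of `C[C:3](N)([OH:4])[CH:2]=O` carries four groups: a methyl group, an amino group, the hydroxyl group made up of O4 and H4, and the formyl group whose carbon is C2. C2 bears one hydrogen and a doubly bonded oxygen. The other molecule, `[NH:8]=[CH2:7]`, is methanimine: C7 carries two hydrogens, N8 carries one, and a double bond joins C7 to N8. Six bonds change in this step: two form, two break and two change their order. Steps of two public data sets, computed anew, with the same pattern of forming, breaking and order-changing bonds between the same elements make up its class.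

The formyl group passes from C3 to C7: C2-C3 breaks and C7-C2 forms, while C2 keeps its hydrogen and its oxygen. The hydroxyl hydrogen passes from oxygen to nitrogen: H4-O4 breaks and N8-H4 forms. C3-O4 rises to a double bond, and C7-N8 drops to a single bond. The methyl group and the amino group on C3 keep their bonds to C3. At the saddle point the reacting atoms H4, O4, C3, C2, C7 and N8 form a ring of six atoms.

One product is `C[C:3](N)=[O:4]`, acetamide, in which C3 now bears a carbonyl oxygen, O4, beside its methyl and amino groups. The other is `O=[CH:2][CH2:7][NH2:8]`, aminoacetaldehyde, in which the new C7-C2 bond links the formyl group to the methylene carbon C7, and N8 now bears two hydrogens, the former H4 among them.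

Gas phase, electronic energies, barriers from the separated molecules; the geometries come from B3LYP-D3(BJ)/def2-SVP. This step's barrier is 37.9 kcal/mol at B3LYP/def2-SVP and 32.3 kcal/mol at B3LYP-D3(BJ)/def2-SVP: it moves by -5.6 kcal/mol. Over 130 steps of the class, computed alike, that change has a median of -6.7 kcal/mol; its middle eight tenths run from -8.1 kcal/mol to -5.5 kcal/mol: this step lies inside that span. In eight of ten or more of these steps the class's median, added to the barrier at B3LYP/def2-SVP, gave the barrier at B3LYP-D3(BJ)/def2-SVP to within 1.4 kcal/mol: on a next step of the class computed alike allow for that much. For this step the sum is 31.2 kcal/mol and the barrier at B3LYP-D3(BJ)/def2-SVP 32.3 kcal/mol: 1.1 kcal/mol apart, within the allowance; with nothing added the two barriers lie 5.6 kcal/mol apart; this step is one of the 130 steps counted.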